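In `Brc1ccc(/[CH:7]=[CH:2]/[CH2:9][SiH3:1])cc1>>Brc1ccc([C@H:7]([SiH3:1])[CH:2]=[CH2:9])cc1`, the bond to be made is Si1-C7 and the bond to be broken is Si1-C9. The step drawn here, read from left to right, is a 1,3-silyl shift of an allylsilane.

What is the starting molecule? It is an open chain of three carbons, C7, C2 and C9, with a benzene ring on C7. That ring carries a bromine atom para to the chain. C7 and C2 are joined by a double bond, drawn trans, and each of the two bears one hydrogen. C9 is a methylene carbon, bonded to C2 on one side and to Si1 on the other. Si1 is the silicon of a silyl group and bears three hydrogens.

What happens along the carbon chain? The silyl group passes from C9 to C7, the far end of the three-carbon chain. C2-C7 drops to a single bond and C9-C2 rises to a double bond. One bond forms, one breaks, and the other two change in order. C2 stands between the two reacting ends and has no bond to Si1 in either structure.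

What is new in the product? C7 now bears the silyl group, the bromophenyl ring, one hydrogen and C2. These are four different groups, and the product is drawn as one configuration at this stereocentre. C9 is now a methylene end with two hydrogens, doubly bonded to C2, which keeps its one hydrogen.

What stays as it was? The benzene ring remains on C7, the bromine atom remains on the ring, and the three hydrogens remain on Si1. Both molecules are neutral, and they are isomers.

Barriers from the reactant at its lowest located minimum, in electronic energy, in the gas phase, on geometries optimised at B3LYP-D3(BJ)/def2-SVP. 45.3 kcal/mol at M06-2X/def2-TZVP, 47.2 kcal/mol at ωB97M-V/def2-TZVP: this step's barrier moves by +1.9 kcal/mol between the two. Eight of ten of the 138 steps of its class computed alike show a move between +1.1 kcal/mol and +2.0 kcal/mol, with a median of +1.5 kcal/mol: this step lies inside that span. The barrier at M06-2X/def2-TZVP with the class's median added came within 0.5 kcal/mol of the barrier at ωB97M-V/def2-TZVP in eight of ten or more of these steps: allow for as much on a next step of the class. On this step itself 45.3 kcal/mol with the median added gives 46.8 kcal/mol, 0.4 kcal/mol from the 47.2 kcal/mol at ωB97M-V/def2-TZVP: within that allowance; taken as it is, the barrier at M06-2X/def2-TZVP misses that at ωB97M-V/def2-TZVP by 1.9 kcal/mol; this step is one of the 138 steps counted.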